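`[CH3:8][OH:4].Fc1ccc([C:7](C2CC2)=[O:1])cc1>>[CH2:8]=[O:4].Fc1ccc([C@H:7](C2CC2)[OH:1])cc1`

`[CH3:8][OH:4].C1CC([C:7](C2CC2)=[O:1])C1>>[CH2:8]=[O:4].C1CC([C@H:7](C2CC2)[OH:1])C1`

Each of the two reactions drawn here, read from left to right, is an uncatalysed transfer of two hydrogens from an alcohol to a carbonyl group.

The single change between the two structures is the group on C7: a 4-fluorophenyl group in the 4-fluorophenyl member, a cyclobutyl group in the cyclobutyl member. The changed group is bonded directly to C7, an atom that gains a bond in the reaction. The 4-fluorophenyl group is a benzene ring with fluorine para to the point of attachment; the cyclobutyl group is a saturated four-membered carbon ring. Everything else is common to both members. One molecule is methanol, whose carbon C8 bears H8 and whose oxygen O4 bears H4. The other is a ketone: C7 is double-bonded to O1 and also carries a cyclopropyl group, which stays in place throughout. H8 passes from carbon to carbon: H8-C8 breaks and H8-C7 forms. H4 passes from oxygen to oxygen: O4-H4 breaks and H4-O1 forms. C8-O4 rises to a double bond, and C7-O1 drops to a single bond. The products are formaldehyde, with C8 double-bonded to O4, and a secondary alcohol in which C7 bears the former H8, the hydroxyl oxygen O1, the cyclopropyl group and the changed group, with the former H4 on O1.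

No structure is optimised anew for the other kind of energy: geometries and harmonic frequencies are those of B3LYP-D3(BJ)/def2-SVP; both members' barriers are counted from the separated molecules; no lower barrier is named where the two lie within 1.0 kcal/mol; the barriers are told at B3LYP-D3(BJ)/def2-SVP, in the gas phase, all of them; to get the zero-point-corrected energy, the harmonic vibrations' zero-point energy is added to the electronic energy.

The barriers in electronic energy are 25.7 kcal/mol for the 4-fluorophenyl member and 24.1 kcal/mol for the cyclobutyl member: the cyclobutyl member has the lower one, by 1.6 kcal/mol.

In the zero-point-corrected energy the calculation gives 23.0 kcal/mol for the 4-fluorophenyl member and 21.6 kcal/mol for the cyclobutyl member; between the two lies a gap of 1.4 kcal/mol, the cyclobutyl member being the lower.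

The 4-fluorophenyl member's barrier moves by -2.7 kcal/mol from electronic energy to the zero-point-corrected energy, the cyclobutyl member's by -2.5 kcal/mol; the cyclobutyl member's barrier less the 4-fluorophenyl member's makes a gap of -1.6 kcal/mol before the change and of -1.4 kcal/mol after, a move of 0.2 kcal/mol.

Among 250 counted pairs that 226 reactions of the class form, the same change of the kind of energy moves a barrier by 2.5 kcal/mol in the median and a pair's gap by 0.2 kcal/mol, sizes without sign; eight of ten gaps move by 0.3 kcal/mol or less; where the gap is called in electronic energy, in 136 pairs, the order holds in the zero-point-corrected energy in 118, turns in none and is too close to call in 18; the count holds this pair too.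

If a further pair of this class is in question, the gap in electronic energy stands for the gap in the zero-point-corrected energy, give or take 0.3 kcal/mol in eight cases of ten; against a gap's 0.2 kcal/mol, a barrier's own median move is 2.5 kcal/mol: twice as much or more; how true the harmonic treatment is lies outside these numbers.

This pair's gap moves by 0.2 kcal/mol, within the 0.3 kcal/mol that eight of ten keep; the order of the two holds, with the cyclobutyl member the lower in electronic energy as in the zero-point-corrected energy.

How often such an estimate holds was counted on some computed cases of the class; for further cases it may hold less often.

On the same geometries the more reliable ωB97M-V/def2-TZVP gives electronic barriers of 34.5 kcal/mol for the 4-fluorophenyl member and 32.9 kcal/mol for the cyclobutyl member.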